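A: Start with the drawings, `CC(=O)Oc1ccccc1-[c:2]1[n:7][n:5][n:4](C)[n:6]1` and `C[n:4]1[n:5][n:7][c:2](-c2ccccc2-c2ccccc2)[n:6]1`. Each is a tetrazole with a methyl group on N4 and an aryl ring on C2.

B: What happens to that ring?

A: C2-N7 and N4-N5 break, and N5 and N7 leave as dinitrogen. N6 stays bound to C2 and to N4.

B: And what differs between the two molecules?

A: One group on the aryl ring, ortho to the bond to C2: acetoxy in one member, phenyl in the other. Neither group stands on a reacting atom or next to one.

B: What would the structures lead one to expect?

A: The forecaster reasoned that C2 would build up nitrilium character toward N6. It expected electron density pushed in from the aryl ring to help C2. It thought the acetoxy oxygen would give C2 close to nothing, with its lone pair tied up by the ester carbonyl. The ortho phenyl should act as a weak donor. It should also force the tetrazole to twist in the reactant, and that twist should ease as the ring opens. The forecaster judged the acetoxy group smaller and more flexible, and it expected less twist there. The forecaster reasoned that both effects would point the same way and stay slight, with the reacting centre one ring removed. The forecaster expected the phenyl member to have the lower barrier, and it guessed a figure for the gap. The level is ωB97M-V/def2-TZVP//B3LYP-D3(BJ)/def2-SVP in the gas phase and the energies are given in electronic energy, unless something else is named; a barrier is counted from the reactant at its lowest located minimum. The blind forecast that the phenyl member would have the lower barrier holds: the barrier in electronic energy above the reactant at its lowest located minimum at ωB97M-V/def2-TZVP//B3LYP-D3(BJ)/def2-SVP in the gas phase for the phenyl member, 49.9 kcal/mol, is lower than that for the acetoxy member, 51.1 kcal/mol. As for the size of the gap, the blind forecast of 1.2 kcal/mol for the gap by which the phenyl member would lie below the other, both barriers taken in electronic energy above the reactant at its lowest located minimum at ωB97M-V/def2-TZVP//B3LYP-D3(BJ)/def2-SVP in the gas phase, came out exactly right, which counts as a hit.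

B: What does the swap do to the barrier?

A: With the acetoxy group in the ortho position, the barrier in electronic energy above the reactant at its lowest located minimum at ωB97M-V/def2-TZVP//B3LYP-D3(BJ)/def2-SVP in the gas phase of the acetoxy member lies 1.2 kcal/mol above that of the phenyl member.

B: Now the transition states. The aryl ring stands on C2. The next bond to ask about is C2-N7.

A: The acetoxy member shows C2-N7 measuring 1.83 Å at the transition state of the acetoxy member, and the phenyl member shows C2-N7 measuring 1.80 Å at the transition state of the phenyl member.

B: And N4-N5, the other bond that breaks?

A: Bond orders are Wiberg bond orders in the IAO basis, at B3LYP-D3(BJ)/def2-SVP. The two members are about the same in the N4-N5 distance, the share of its change in bond order that C2-N7 has made and the share of its change in bond order that N4-N5 has made, all at the transition state.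

B: Where on the path do these saddle points stand?

A: The transition state is late in both members.

B: And where does the step end?

A: At the products, and the reaction energy in electronic energy between the separate, relaxed molecules of the two sides at ωB97M-V/def2-TZVP//B3LYP-D3(BJ)/def2-SVP in the gas phase for the phenyl member, 24.5 kcal/mol, and that for the acetoxy member, 25.4 kcal/mol, are about the same.

B: What do the barriers look like at the level of the geometries?

A: The barrier in electronic energy above the reactant at its lowest located minimum at B3LYP-D3(BJ)/def2-SVP in the gas phase for the phenyl member, 41.6 kcal/mol, is lower than that for the acetoxy member, 43.7 kcal/mol.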